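On seeing the two structures, the forecaster thought of a carbonyl group adding across a triple bond to close a ring of four atoms. The drawn reaction is `O[CH:6]=[O:4].N[C:3]#[C:9]O>>N[C:3]1=[C:9](O)[CH:6](O)[O:4]1`. Two bonds are made: C9-C6 forms between carbon atoms, and C3-O4 forms between the amino-bearing carbon and the carbonyl oxygen. Partner A is `[O:4]=[CH:6]O`, which bears O4 and C6, and partner B is `N[C:3]#[C:9]O`, which bears C3 and C9.

The forecaster reasoned that the amino group on C3 pushes its lone pair along the triple bond. C9 was expected to become the attacking end, and C3 was expected to take on iminium character once C9 had begun to bond. The forecaster judged C6 to be the site of attack, and it thought that the hydroxy group on C6 would damp this somewhat. The carbon-carbon contact was therefore expected to be the tighter of the two at the saddle point, while the oxygen was expected to stand a good way off from C3. The forecaster argued that such a polar, uneven route should cost less than an even four-centre closure. The donor groups were expected to bring the barrier down, and the hydroxy group of the acid was expected to push it up slightly. The forecaster concluded that the transition state would be early, since it pictured only one bond as being made there and the carbonyl carbon as hardly bent out of shape.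

The geometry comes next. The calculation gives a saddle point with 1.66 Å for C9-C6 and 2.36 Å for C3-O4 at the transition state, and with a single imaginary frequency of 676i cm-1. For reference, the ring ends with C9-C6 measuring 1.51 Å at the product end of the path and C3-O4 measuring 1.42 Å. In what follows, by bond order is meant the Wiberg bond order in the IAO basis, by charge the IAO charge. According to the calculation, the bond order of C3-O4 at the transition state, 0.11, is smaller than that of C9-C6, 0.69. In terms of progress, C9-C6 has made 72% of its change in bond order at the transition state, whereas C3-O4 has made 11% of its change in bond order. The calculation also finds that the two forming bonds have made 42% of their change in bond order on average. As for the course of the reaction, the path runs in one stage, and along the path C3-O4 lags behind C9-C6.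

The flow of electrons between the two molecules can be followed as well, and here energies enter. On conventions, what follows is electronic energy at B3LYP-D3(BJ)/def2-SVP in the gas phase wherever nothing else is named, with each barrier counted from the separated molecules. On the orbital side the calculation finds that the gap from the HOMO of partner B to the LUMO of partner A, 5.5 eV, is smaller than the gap from the HOMO of partner A to the LUMO of partner B, 9.0 eV. At the saddle point partner B has given up 0.48 e of charge at the transition state. The carbonyl oxygen starts with a charge of -0.45 e on O4 at the reactant end of the path and then carries a charge of -0.71 e on O4 at the transition state.

The question of height remains. The calculation finds that the 27.3 kcal/mol of electronic energy to distort partner A, the 14.4 kcal/mol of electronic energy to distort partner B and the electronic interaction energy of -9.1 kcal/mol between them add up to the barrier of 32.6 kcal/mol in electronic energy above the separated molecules at B3LYP-D3(BJ)/def2-SVP in the gas phase.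

The verdicts can now be given item by item. On the height, the blind forecast of 22.0 kcal/mol for the barrier in electronic energy above the separated molecules at B3LYP-D3(BJ)/def2-SVP in the gas phase came out 10.6 kcal/mol too low. On the carbon-carbon contact, the blind forecast of 2.05 Å for C9-C6 at the transition state came out 0.39 Å too long. On the carbon-oxygen contact, the forecast of 2.55 Å for C3-O4 came out 0.19 Å too long. On the place of the saddle point along the path, the blind forecast that the transition state would be early does not hold: the saddle point is central.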